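`COC(=O)C[N+:2](=[CH2:5])[O-:6].NC(=O)[CH:1]=[CH2:7]`

Student: In which ring of atoms do the bonds change in this step, and what stands on each side of the arrow?

Tutor: The ring has five atoms, N2, C5, C1, C7 and O6, and the step is drawn as `COC(=O)C[N+:2](=[CH2:5])[O-:6].NC(=O)[CH:1]=[CH2:7]>>COC(=O)C[N:2]1[CH2:5][C@H:1](C(N)=O)[CH2:7][O:6]1`. The step drawn here, read from left to right, is a 1,3-dipolar cycloaddition of a nitrone to an alkene. Take the left side molecule by molecule. The nitrone `[CH2:5]=[N+:2]([O-:6])CC(=O)OC` has a formal positive charge on N2 and a formal negative charge on O6, and C5 is a methylene end joined to N2 by a double bond. The remaining group on N2 is a methylene bearing a methyl ester. The alkene `[CH2:7]=[CH:1]C(N)=O` has a double bond between C1 and C7. C1 carries one hydrogen and the carbamoyl group, and C7 is a methylene end. On the right stands one molecule, `COC(=O)C[N:2]1[CH2:5][C@H:1](C(N)=O)[CH2:7][O:6]1`, with no formal charges. Two bonds form: C5-C1 joins the methylene end of the nitrone to the alkene carbon that bears the carbamoyl group, and O6-C7 joins the nitrone oxygen to the alkene's methylene end. The double bond N2-C5 drops to a single bond, and the double bond C1-C7 drops to a single bond. C1 is a stereocentre on the product side, drawn as one configuration.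

The class is one in which two molecules become one; both reaction energies are differences between the separate, relaxed molecules of the two sides, product side less reactant side; the geometries, the harmonic frequencies and the energies all come from one level, B3LYP-D3(BJ)/def2-SVP in the gas phase. This step's reaction energy: -34.5 kcal/mol in electronic energy, -29.8 kcal/mol with zero-point energy; the correction is +4.7 kcal/mol. The correction is a change in zero-point energy, the energy that every vibration keeps even at absolute zero: one molecule made from two has more vibrations than the two had together. Over all 22,029 computed steps in which two molecules become one, whatever their class, none larger than 28 non-hydrogen atoms, +4.5 kcal/mol is the median correction, and from +3.4 kcal/mol to +5.6 kcal/mol lie four in five; where no class is known, add 4.5 kcal/mol to the electronic reaction energy and keep a margin of 1.1 kcal/mol. That margin comes from the classes counted, most of them cycloadditions, and holds less often outside them. Counting this class alone, 494 steps give a median correction of +4.2 kcal/mol, four in five between +3.6 kcal/mol and +4.7 kcal/mol; the step told here stands at the upper end of that range. With the class known, add 4.2 kcal/mol to a further step's electronic reaction energy to get the one with zero-point energy, with a margin of 0.6 kcal/mol (how far that range reaches from its median); the margins told here describe the correction's spread, not the reaction energy's accuracy. The coarser rule, worked on this step, gives -30.0 kcal/mol where the calculation has -29.8 kcal/mol: 0.2 kcal/mol apart, inside the coarser rule's margin of 1.1 kcal/mol. With the class's median instead, -34.5 kcal/mol plus 4.2 kcal/mol makes -30.3 kcal/mol, 0.5 kcal/mol away from the computed -29.8 kcal/mol, inside the class's margin of 0.6 kcal/mol; the nearer estimate is the coarser one.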